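What the forecaster could see is what we have on the board now: the structures, the bonds that change, the level and the medium. What it could not see is any number of the calculation. So we draw the step as it had it: `N#C[C:2]1(C#N)[CH2:5][N:7]1c1ccccc1>>N#C[C-:2](C#N)[N+:7](c1ccccc1)=[CH2:5]`.

The step drawn here, read from left to right, is a ring opening of an aziridine to an azomethine ylide.

Let us read the drawing slowly. The left side holds a three-membered ring with one nitrogen in it. C2 carries two cyano groups, N7 carries a phenyl ring, and C5 is a methylene. On the right, C2-C5 is gone, N7-C5 is drawn as a double bond, C2 bears the formal negative charge and N7 the formal positive one.

Now we follow the forecaster through its reasoning. The forecaster reasoned that the two cyano groups on C2 would take up the negative charge cheaply. It reasoned that the lone pair on N7 should feed the empty orbital emerging at C5. The forecaster expected the phenyl ring to help the positive end once the nitrogen flattened. It also argued that opening the three-membered ring would ease the cost of stretching the bond. Against all of this, the separated charges of the ylide should count against the step, and the stretching of a carbon-carbon bond and the reorganizing of the ring should cost energy. The forecaster judged a barrier from that balance. It expected C2-C5 at the saddle point to be stretched past a normal single bond yet short of the open separation. The forecaster judged the geometry there to be central between the closed ring and the open ylide.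

Before any energy goes on the board, we fix the convention: energies are given in electronic energy at ωB97M-V/def2-TZVP//B3LYP-D3(BJ)/def2-SVP in the gas phase, unless something else is named, and a barrier is counted from the reactant at its lowest located minimum.

For the step as a whole, the energy balance comes to a reaction energy of 6.5 kcal/mol in electronic energy between the separate, relaxed molecules of the two sides at ωB97M-V/def2-TZVP//B3LYP-D3(BJ)/def2-SVP in the gas phase. For the climb itself, the calculation gives a 32.3 kcal/mol barrier in electronic energy above the reactant at its lowest located minimum at ωB97M-V/def2-TZVP//B3LYP-D3(BJ)/def2-SVP in the gas phase. The blind forecast of 23.0 kcal/mol for the barrier in electronic energy above the reactant at its lowest located minimum at ωB97M-V/def2-TZVP//B3LYP-D3(BJ)/def2-SVP in the gas phase lies 9.3 kcal/mol under the calculated value.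

Next we put the breaking bond on the board. The computed path takes it from a C2-C5 distance of 1.52 Å at the reactant end of the path to a C2-C5 distance of 2.00 Å at the transition state. The forecast of 2.05 Å for C2-C5 is 0.05 Å longer than the calculated value and counts as a hit.

We need one more agreement on terms before going on: by bond order is meant the Wiberg bond order in the IAO basis, by charge the IAO charge, at B3LYP-D3(BJ)/def2-SVP. Let us write down the two carbons at the ends of the breaking bond. On the first of them we have a charge of 0.05 e on C2 at the reactant end of the path, set beside a charge of -0.03 e on C2 at the transition state. On the methylene we have a charge of -0.12 e on C5 at the reactant end of the path, set beside a charge of -0.10 e on C5 at the transition state.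

Now for the bonds themselves, where we find a C2-C5 bond order of 0.52 and an N7-C5 bond order of 1.23. C2-C5 stands at 57% of its change in bond order. The path has a single stage.

The blind forecast that the transition state would be central holds: the saddle point is central.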